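`FC(F)(F)O[C:7]1=[CH:3][C@@H:1]2O[C@H:2]1[CH:9]=[CH:6]2`

For the step drawn below, which bonds change, how high is the barrier, and what is to be allowed for on a next step of its kind?

A trifluoromethoxy group sits on C7 of the reactant `FC(F)(F)O[C:7]1=[CH:3][C@@H:1]2O[C@H:2]1[CH:9]=[CH:6]2`, and each of C1, C2, C3, C6 and C9 bears one hydrogen. The right-hand side of the step holds `FC(F)(F)O[c:7]1[cH:3][cH:1]o[cH:2]1` and `[CH:6]#[CH:9]`. As drawn, from left to right, this step is a retro-Diels-Alder loss of an alkyne from a 7-oxanorbornadiene to a furan.

The reactant has a bicyclic skeleton of seven atoms. C1 and C2 are its bridgeheads, and the ring oxygen spans them as a one-atom bridge. The same bridgeheads are linked by C3 and C7, joined by a double bond, and by C6 and C9, joined by a double bond as well. C3 and C6 stand on C1, while C7 and C9 stand on C2. The trifluoromethoxy group therefore sits on the alkene carbon bonded to bridgehead C2, and its oxygen is a substituent outside the skeleton. The alkene bridge C6-C9 carries hydrogen alone.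

Two bonds break, both carbon-carbon single bonds: C1-C6 breaks at one bridgehead and C2-C9 breaks at the other. As drawn, no bond forms between atoms that were apart in the reactant. C6 and C9 leave as one molecule, each with its hydrogen, and C6-C9 rises to a triple bond. The ring through the oxygen, C1, C3, C7 and C2 stays closed and becomes the furan: C3-C7 drops to a single bond, C1-C3 rises to a double bond and C7-C2 rises to a double bond. C1 and C2 now each bear one hydrogen and the ring oxygen, and C7 keeps the trifluoromethoxy group.

On geometries from B3LYP-D3(BJ)/def2-SVP throughout: electronic energies in the gas phase, with barriers from the reactant at its lowest located minimum. Between B3LYP-D3(BJ)/def2-SVP and B3LYP-D3(BJ)/def2-TZVP this step's barrier moves by -1.5 kcal/mol: from 37.7 kcal/mol to 36.2 kcal/mol. The 193 steps of its class computed alike show -1.6 kcal/mol in the median for that change, eight of ten between -2.4 kcal/mol and -1.2 kcal/mol: this step lies inside that span. What to allow for on a next step of this class computed alike: 0.8 kcal/mol around the barrier at B3LYP-D3(BJ)/def2-SVP with the class's median added, as in eight of ten or more of these steps. For this step the sum is 36.1 kcal/mol and the barrier at B3LYP-D3(BJ)/def2-TZVP 36.2 kcal/mol: 0.1 kcal/mol apart, within the allowance; taken as it is, the barrier at B3LYP-D3(BJ)/def2-SVP misses that at B3LYP-D3(BJ)/def2-TZVP by 1.5 kcal/mol; this step is one of the 193 steps counted.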